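`C[CH:5](C)[O:6][CH:8](CN)[OH:2]`

Look at the drawing with me, and start at C8. This carbon bears a hydroxyl oxygen, O2, an ether oxygen, O6, one hydrogen and an aminomethyl group. O6 links it to C5, the central carbon of an isopropyl group, which bears two methyl groups and one hydrogen. Here is the whole reaction: `C[CH:5](C)[O:6][CH:8](CN)[OH:2]>>NC[CH:8]=[O:6].C[CH:5](C)[OH:2]`. In this step a carbon-oxygen bond forms, two carbon-oxygen bonds break and a carbon-oxygen single bond becomes a double bond; the steps of its class, steps that start from one molecule, taken from two public data sets and computed anew, all share this pattern of bonds between the same elements. The sorting looks at the changing bonds and at which of them share an atom, at nothing beyond in the molecule; the members hold up to 10 non-hydrogen atoms.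

What do you have on each side? On the left stands one molecule, `C[CH:5](C)[O:6][CH:8]([OH:2])CN`; on the right stand two, aminoacetaldehyde `NC[CH:8]=[O:6]` and isopropyl alcohol `C[CH:5](C)[OH:2]`. Which carbon holds which oxygen in the reactant? O2 has one carbon neighbour, C8, and O6 has two, C5 and C8. Now, which bonds change? C5-O6 breaks and O2-C8 breaks. C5-O2 forms, and C8-O6 rises to a double bond. What is new in the products? C8 now bears O6 as a carbonyl oxygen, and C5 bears O2 as a hydroxyl oxygen. And what of the saddle point between the two sides? There the reacting atoms C5, O2, C8 and O6 form a ring of four atoms.

Measured from the minimum at the reactant end of the path, the two barriers share one level, B3LYP-D3(BJ)/def2-SVP in the gas phase, which also gave geometries and harmonic frequencies; in this class one molecule passes through the saddle point. Vibrations keep half a quantum each even at absolute zero: the zero-point energy; its change on the way to the saddle point goes into the barrier. For this step the calculation gives 72.6 kcal/mol in electronic energy and 69.3 kcal/mol with zero-point energy: its correction is -3.3 kcal/mol. 110 steps counted for the class: a median correction of -2.7 kcal/mol, four in five between -3.4 kcal/mol and -1.6 kcal/mol; this step's correction lies inside that range. For a further step of the class: its electronic barrier less 2.7 kcal/mol, margin 1.1 kcal/mol: enough in at least four of five counted steps. 72.6 kcal/mol less 2.7 kcal/mol leaves 69.9 kcal/mol; computed: 69.3 kcal/mol; the gap, 0.6 kcal/mol, lies inside the margin.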